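`[Pd+:6](<-[OH:1][B-:3]1(OCCO1)[c:2]1ccc(F)cc1)([c:5]1n(-c2ccc(cc2)O)nc2ccc(O)cc21)<-[P:4](c1ccccc1)(c1ccccc1)c1ccccc1`

A new bond to Pd6 forms and an existing bond to B3 breaks in this step: `[Pd+:6](<-[OH:1][B-:3]1(OCCO1)[c:2]1ccc(F)cc1)([c:5]1n(-c2ccc(cc2)O)nc2ccc(O)cc21)<-[P:4](c1ccccc1)(c1ccccc1)c1ccccc1>>[Pd:6]([c:2]1ccc(F)cc1)(<-[P:4](c1ccccc1)(c1ccccc1)c1ccccc1)([c:5]1c2c(ccc(O)c2)nn1-c1ccc(cc1)O)<-[OH:1][B:3]1OCCO1`. The step is the transmetalation of an aryl boronate to palladium. In the drawing of the start, Pd6 carries a formal positive charge and holds three groups: the hydroxyl oxygen O1, the ring carbon C5 of a hydroxyindazole, and P4. The indazole bears a hydroxyphenyl group on the ring nitrogen next to C5. P4 belongs to triphenylphosphine. B3 carries a formal negative charge and four groups: O1, the fluorophenyl ring through C2, and the two oxygens of a five-membered ring closed by an ethane bridge. The fluorine stands across the ring from C2. O1 links palladium to boron, and it keeps both of these links in the drawing of the end. The indazole and P4 stay on palladium throughout, and the five-membered ring stays on boron. The fluorophenyl ring is the group that moves. C2 leaves B3 for Pd6. At the end, both formal charges are gone, and B3 holds three oxygens. OrbMol v2 (a neural network potential) produced both energies and geometries. The drawing leaves several questions open. How far has the fluorophenyl ring travelled before the step begins? C2 already touches Pd6 at the start, though the drawing shows no bond between the two. How are the groups on palladium arranged at the top? At the top the four atoms on Pd6 pair off, C2 across from P4 and O1 across from C5. How far has the transfer of C2 advanced there? Pd6-C2 stands at 2.14 Å at the top, against 2.31 Å at the outset and 2.03 Å at the finish. C2-B3 goes from 1.64 Å at the outset to 1.99 Å at the top. How does the angle between the two carbon groups on palladium respond? The angle C5-Pd6-C2 passes from 105° at the outset to 93° at the top and to 86° at the finish. What becomes of the geometry at boron as its carbon departs? The sum of the three oxygen-boron-oxygen angles at B3 reads 341° at the top, against 324° at the outset and 360° at the finish. What happens to the link through oxygen? B3-O1 reads 1.46 Å at the top, against 1.56 Å at the outset and 1.39 Å at the finish. Pd6-O1 is 2.10 Å at the outset and 2.14 Å at the top. How does the phosphorus bond respond? At the top Pd6-P4 comes to 2.30 Å; it is 2.25 Å at the outset and 2.38 Å at the finish. What does the passage cost in energy? Gas-phase electronic energy is meant, measured from the starting form. The step requires a climb of 10.7 kcal/mol to the saddle point. One initial conformer underlies the barrier. The step ends 2.6 kcal/mol below its start. The potential imitates ωB97M-V with def2-TZVPD. The finish then faces a return barrier of 13.3 kcal/mol. No further arrangement of the groups round palladium was computed.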